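Student: How close can one come to the barrier and the look of the transition state of this cycloaddition from the drawn structures alone?

Let us begin with what the forecaster could see. It had the two drawn reactants, the drawn product, the list of bonds that change, and the level and medium of the energy that was asked for. It saw no energy, no length and no bond order from the calculation.

The reaction is `Br[c:9]1o[cH:2][cH:8][cH:5]1.COC(=O)[C:3](Cl)=[CH2:7]>>COC(=O)[C@:3]1(Cl)[C@@:9]2(Br)O[C@H:2]([CH:8]=[CH:5]2)[CH2:7]1`. For names, partner A is `Br[c:9]1[cH:5][cH:8][cH:2]o1`, which bears C2, C5, C8 and C9, and partner B is `[CH2:7]=[C:3](Cl)C(=O)OC`, which bears C3 and C7. In the five-membered ring of partner A, C9 bears the bromine and C2 bears a hydrogen, and both stand next to the ring oxygen. In partner B, C3 bears the chlorine and the ester group, and C7 is a methylene end. Two new bonds appear in the product, C9-C3 forms and C2-C7 forms. The reacting atoms make up a ring of six atoms, in an endo arrangement with the ester group s-cis.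

From these structures the forecaster reasoned that the ring of partner A would be a reluctant four-carbon component, and that the oxygen-bridged product should be only weakly bound. It thought the ester group and the chlorine would help partner B somewhat, while the bromine should slow partner A slightly. The forecaster concluded that the barrier should lie above that of an open-chain partner of the same kind. For the lengths, the forecaster argued that the unsubstituted C2 and the methylene C7 would join more readily than the two substituted carbons C9 and C3. It also assumed that the biggest orbital coefficient of partner B would sit on C7. The C2-C7 distance was expected to be ordinary for a forming bond, and the C9-C3 distance was expected to be clearly greater. With so small a driving force, the forecaster judged that the saddle point should be neither early nor late, that is, central.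

Now to the calculation, geometry first. The optimised saddle point has a single imaginary frequency of 420i cm-1, and it shows C9-C3 measuring 2.56 Å at the transition state. On this distance, the forecast of 2.55 Å for C9-C3 was 0.01 Å too short, which counts as a hit. The other new bond appears as C2-C7 measuring 1.87 Å. The forecast of 2.15 Å for C2-C7 was 0.28 Å too long.

How far have the bonds come at that point? A convention is needed here: the charges are IAO charges and the bond orders are of Wiberg's kind, in the IAO basis, at B3LYP-D3(BJ)/def2-SVP. By that count C9-C3 stands at 23% of its change in bond order at the transition state, and C2-C7 stands at 60% of its change in bond order. Over both bonds, on average the two forming bonds stand at 41% of their change in bond order. Regarding the position of the saddle point along the path, the blind forecast that the transition state would be central holds: the saddle point is central.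

The energy is what remains. As a convention, energies are given in electronic energy at ωB97M-V/def2-TZVP//B3LYP-D3(BJ)/def2-SVP in the gas phase, unless something else is named, and a barrier is counted from the separated molecules. The same geometry can be weighed with several functionals and basis sets. One of them yields a 12.3 kcal/mol barrier in electronic energy above the separated molecules at B3LYP-D3(BJ)/def2-SVP in the gas phase. A second functional yields a 12.6 kcal/mol barrier in electronic energy above the separated molecules at PBE0-D3(BJ)/def2-TZVP//B3LYP-D3(BJ)/def2-SVP in the gas phase. The climb that was asked for comes out as an 18.0 kcal/mol barrier in electronic energy above the separated molecules at ωB97M-V/def2-TZVP//B3LYP-D3(BJ)/def2-SVP in the gas phase. Against that number, the blind forecast of 19.5 kcal/mol for the barrier in electronic energy above the separated molecules at ωB97M-V/def2-TZVP//B3LYP-D3(BJ)/def2-SVP in the gas phase was 1.5 kcal/mol too high, which counts as a hit.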